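Here is the step on the board today, and I want you to read it from left to right: `CC(C)(C)O[C@:2](Oc1ccccc1)([N@H+:3]1CC[C@H]2CN(c3nccc(-c4cc(Cl)ccc4Cl)n3)C[C@H]21)[O-:5].[c:6]1(cccc[nH:4]1)=[O:11]>>O(C(C)(C)C)[C@:2](Oc1ccccc1)([N:3]1[C@H]2[C@H](CN(c3nc(-c4cc(Cl)ccc4Cl)ccn3)C2)CC1)[OH:5].c1cc[c:6]([OH:11])[n:4]c1`.

The forecaster thought at once that charge separation across neighbouring atoms would be very costly in the gas phase. It reasoned that O5 should be an extremely strong base and that the proton on N3 should be very acidic. What would that do to the barrier? The forecaster argued that cancelling both charges would give the step a strong push. It reasoned that the barrier would mainly reflect compression of the ring closed around C2 and a brief ion pair. And the bonds at the saddle point? The forecaster expected the most basic site O5 to pull H4 from N4, and it pictured N4-H4 clearly stretched. It reasoned that H3-O11 would be longer than a normal hydroxyl bond, since the transfer of H3 from N3 would be slightly behind that of H4.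

In kind, the step is a proton relay via 2-pyridone that turns a zwitterionic tetrahedral adduct into the neutral one.

Now look at what the drawing itself tells you. C2 carries O5, N3, a tert-butoxy oxygen and a phenoxy oxygen. N3 bears a positive formal charge, and O5 bears a negative one. Four bonds are at stake: O5-H4 and H3-O11 form, while N3-H3 and N4-H4 break. In the products, O5 is a hydroxyl oxygen on C2 and O11 is a hydroxyl oxygen on C6.

The origin of coordinates and energies is a neural network potential, OrbMol v2. Barriers start from the path's first minimum, in gas-phase electronic energy; at the reactant end the molecules form one complex.

What is the barrier? For this step the calculation arrives at a barrier of 5.7 kcal/mol. The blind guess of 3.0 kcal/mol for the barrier lay 2.7 kcal/mol too low. One conformer and arrangement of the partners was followed, and a lower one is not ruled out.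

Now turn to the saddle point. The Wiberg bond orders come from GFN2-xTB. What do you see around the substrate? You read an O5-H4 bond order of 0.52 at the saddle and an N3-H3 bond order of 0.68. On the pyridone you read an N4-H4 bond order of 0.34 and an H3-O11 bond order of 0.21. The heavy atoms give you a C2-O5 bond order of 1.12 and an O11-C6 bond order of 1.38.

What about the lengths? Around N3, the computation yields N3-H3 of length 1.05 Å at the path's reactant end and N3-H3 at 1.11 Å at the saddle point. Around O5, you find O5-H4 at 1.14 Å at the saddle beside O5-H4 of length 0.99 Å in the path's last minimum. Take the pyridone nitrogen next, where the computed structures give N4-H4 of length 1.05 Å at the path's start and N4-H4 at 1.37 Å in the transition structure. The guess of 1.25 Å for N4-H4 proved 0.12 Å too short. Last comes the pyridone oxygen, with H3-O11 measuring 1.00 Å at the path's product end and H3-O11 at 1.47 Å at the saddle point. The forecast of 1.35 Å for H3-O11 was 0.12 Å too short. The potential aims to copy ωB97M-V in def2-TZVPD. The energy of the saddle point was lowered by three tenths of a kcal/mol, a shift fitted to DFT on steps of this kind. Electronic energies contain no zero-point energy, and a hydrogen moves in this step.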